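`CC(C)C[C@H]1C[C@@:7]2(C)[N:4]=[N:2][C@@H:9]1[N:8]=[N:1]2`

C7 carries a methyl group and C9 a single hydrogen in the step drawn as `CC(C)C[C@H]1C[C@@:7]2(C)[N:4]=[N:2][C@@H:9]1[N:8]=[N:1]2>>CC(C)C[C@H]1C[C:7](C)=[N:4][N:2]=[CH:9]1.[N:8]#[N:1]`. The step drawn here, read from left to right, is a retro-Diels-Alder loss of dinitrogen from the bicyclic adduct of an azine and an alkene.

What does the reactant look like around these two carbons? C7 and C9 are its two bridgeheads, and three bridges of two atoms each run between them. One bridge is N4 and N2, joined by a double bond. A second is N1 and N8, also joined by a double bond. The third is a carbon bridge made of a methylene group and a methine carbon. Any two of these bridges make up a six-membered ring.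

Which groups stand on and next to the reacting atoms? C7 is bonded to N4, N1, the methyl carbon and the methylene carbon, and it has no hydrogen. C9 is bonded to N2, N8, its hydrogen and the methine carbon. That methine carbon, the direct neighbour of C9, bears an isobutyl group, the one branched chain in the molecule. The direct carbon neighbour of C7 in the bridge is the unsubstituted methylene group. None of the four nitrogen atoms carries a substituent.

Which bonds break? Two bonds break, C7-N1 and N8-C9, and both tie the same bridge to the bridgeheads. N1 and N8 leave as one molecule of dinitrogen. N1-N8, drawn double in the reactant, is the triple bond of that molecule.

What becomes of the other nitrogen bridge? C7-N4 rises to a double bond. C9-N2 rises to a double bond as well. N2-N4 drops to a single bond. The drawing marks no new bond between atoms that were apart.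

What is left once the dinitrogen has gone? The organic product is a single six-membered ring of C7, N4, N2, C9, the methine carbon and the methylene carbon. The methyl group stays on C7, the hydrogen stays on C9, and the isobutyl group stays on the methine carbon. C7 and C9 now each have three neighbours.

At B3LYP-D3(BJ)/def2-SVP in the gas phase: electronic energies, counted from the minimum at the reactant end of the path; a bond's progress is the share made of its change in Wiberg bond order between the path's two ends. This step's barrier is 10.0 kcal/mol and its reaction energy -34.6 kcal/mol. The saddle point has C7-N1 at 1.84 Å (bond order 0.53) and N8-C9 at 1.79 Å (bond order 0.58).

On the mean the two breaking bonds have come 43% of their way at the saddle point; the 376 steps of its class computed alike show a median of 39%, eight of ten between 36% and 42%: this step lies at the upper edge of that span, within a point of its end. These steps split at their median reaction energy, -35.3 kcal/mol: the more downhill half has its saddle points at a median of 38%, the other half at 39%: within a point of each other: in this class the two halves do not part; this step is of the less downhill half. Three classes, computed alike and ordered by their median reaction energies, each with that median and, behind it, the median of how far the bonds have come at its saddle points: this step's class, 376 steps: -35.3 kcal/mol, 39%; a haloboration of an alkyne, boron and the halogen adding to one side over four centres, 35 steps: -12.2 kcal/mol, 41%; a 1,3-borotropic shift of an allylboron compound, 155 steps: +4.5 kcal/mol, 54%. Eight of ten or more of the steps of this step's class keep within 3 points of its median; allow for as much on a next step of the class.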